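`CCOC/[C:7]([CH2:1]OCC)=[O+:5]/[O-:2]`

The bonds in question are H1-O2 and H1-C1 in `CCOC/[C:7]([CH2:1]OCC)=[O+:5]/[O-:2]>>CCOC/[C:7](=[CH:1]/OCC)[O:5][OH:2]`. H1-O2 forms. H1-C1 breaks. As drawn, from left to right, this step is a 1,4-shift of a hydrogen from the syn alkyl group of a carbonyl oxide to its end oxygen. The reactant, `CCOC[C:7]([CH2:1]OCC)=[O+:5][O-:2]`, is a carbonyl oxide built on C7: that carbon is double-bonded to O5, which carries the formal positive charge, and O5 is singly bonded to the end oxygen O2, which carries the formal negative charge. C7 also bears an ethoxymethyl group and C1. C1 is a methylene carbon with two hydrogens, H1 among them, and an ethoxy group. H1 starts on C1 and ends on O2, across the chain of C1, C7, O5 and O2. In the product, `CCO/[CH:1]=[C:7](/COCC)[O:5][OH:2]`, the formal charges are gone and O2 bears the former H1, giving a hydroperoxide group on C7. C7-O5 drops to a single bond and C1-C7 rises to a double bond, leaving C1 with one hydrogen and its ethoxy group on the new alkene. On geometries from B3LYP-D3(BJ)/def2-SVP throughout: electronic energies in the gas phase, with barriers from the reactant at its lowest located minimum. This step's barrier reads 26.0 kcal/mol at B3LYP/def2-SVP and 24.1 kcal/mol at B3LYP-D3(BJ)/def2-SVP, a move by -1.9 kcal/mol. Among the 52 steps of its class computed alike the median move is +0.2 kcal/mol; between -0.6 kcal/mol and +1.9 kcal/mol lie eight of ten: this step lies under the lower end of that span. The class's median move is small, +0.2 kcal/mol, so it is the allowance that counts; what carries over to a next step computed alike is the barrier at B3LYP/def2-SVP plus the class's median, with an allowance of 1.7 kcal/mol, as an estimate of the barrier at B3LYP-D3(BJ)/def2-SVP: eight of ten or more of the counted steps lay inside. This step itself: 26.0 kcal/mol at B3LYP/def2-SVP against 24.1 kcal/mol at B3LYP-D3(BJ)/def2-SVP, 1.9 kcal/mol apart; with the median added 26.2 kcal/mol, 2.1 kcal/mol apart: outside the allowance; for this one step adding the median widens the miss. This step belongs to the 52 steps counted.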